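In `C[C-:7](C)[NH+:6]=[CH2:5].C[C:3]1(C)O[CH2:9]1>>C[C:7]1(C)[NH:6][CH2:5][C:3](C)(C)O[CH2:9]1`, two methyl groups sit on C7, the formally negative carbon of the open-chain reactant. C7 is bonded to the formally positive N6, which bears one hydrogen and a double bond to the methylene carbon C5. The other reactant is a three-membered ring of C3, oxygen and the methylene carbon C9, and C3 also bears two methyl groups. Reading across the arrow, C7-C9 forms, C3-C5 forms and C3-C9 breaks. The ring therefore loses its carbon-carbon bond and keeps both of its carbon-oxygen bonds. Both new bonds are carbon-carbon bonds, and each joins a carbon of the open-chain reactant to a carbon of the ring. C5-N6 drops to a single bond. The product is a neutral six-membered ring: oxygen is bonded to C3 and C9, C7 links C9 to N6, and C5 links N6 to C3. The two pairs of methyl groups stay on C3 and C7.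

At the saddle point, the reacting atoms form a ring of five atoms: C7, N6, C5, C3 and C9. This saddle point and the minima on both sides were optimised at B3LYP-D3(BJ)/def2-SVP in gas phase, and every other level here is a single point on those geometries. The drawing leaves two questions open. How high is the barrier, and by how much does its value differ from level to level? What follows is electronic energy at B3LYP-D3(BJ)/def2-SVP in the gas phase wherever nothing else is named, with each barrier counted from the separated molecules. The calculation gives a 42.7 kcal/mol barrier in electronic energy above the separated molecules at B3LYP-D3(BJ)/def2-SVP in the gas phase.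

What does the same basis set give once the dispersion term is taken out? That single point yields a 52.4 kcal/mol barrier in electronic energy above the separated molecules at B3LYP/def2-SVP//B3LYP-D3(BJ)/def2-SVP in the gas phase. At B3LYP-D3(BJ)/def2-SVP, in electronic energy, the D3(BJ) dispersion term lowers the barrier, counted from the separated molecules, by 9.7 kcal/mol.

Two further levels change both the functional and the basis set. What does each give for this saddle point? The first of them yields a 46.8 kcal/mol barrier in electronic energy above the separated molecules at M06-2X/def2-TZVP//B3LYP-D3(BJ)/def2-SVP in the gas phase. Set against B3LYP-D3(BJ)/def2-SVP, M06-2X/def2-TZVP//B3LYP-D3(BJ)/def2-SVP raises the barrier, counted from the separated molecules, by 4.0 kcal/mol, both in electronic energy in the gas phase. The second arrives at a 46.0 kcal/mol barrier in electronic energy above the separated molecules at ωB97M-V/def2-TZVP//B3LYP-D3(BJ)/def2-SVP in the gas phase. Set against B3LYP-D3(BJ)/def2-SVP, ωB97M-V/def2-TZVP//B3LYP-D3(BJ)/def2-SVP raises the barrier, counted from the separated molecules, by 3.3 kcal/mol, both in electronic energy in the gas phase.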